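Which bonds change in this step, and what does its barrier tell me about a next step of its kind?

Let us read the drawing, `COC[CH2:6][CH2:2][N+:8](C)(C)[CH2-:5]>>C[N:8](C)[CH3:5].COC[CH:6]=[CH2:2]`, starting at the reacting atoms. N8 carries the formal positive charge and two methyl groups, and it is bonded to C5 and C2. C5 is a methylene carbon with the formal negative charge. C2 is a methylene carbon between N8 and C6. C6 bears H6, another hydrogen and the methoxymethyl group. As drawn, from left to right, this step is an alpha',beta elimination of a free ammonium ylide over five centres, the ylide carbon taking the beta hydrogen, giving an alkene and a tertiary amine. H6-C6 breaks and H6-C5 forms, which turns C5 into a methyl carbon. C2-N8 breaks, and N8 departs as the neutral amine `CN(C)C`. C6-C2 rises to a double bond, and in `[CH2:2]=[CH:6]COC` C6 bears the methoxymethyl group while C2 is a methylene end.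

On geometries from B3LYP-D3(BJ)/def2-SVP throughout: electronic energies in the gas phase, with barriers from the reactant at its lowest located minimum. +1.8 kcal/mol: by so much this step's barrier moves from B3LYP-D3(BJ)/def2-SVP, 5.5 kcal/mol, to B3LYP-D3(BJ)/def2-TZVP, 7.3 kcal/mol. The median move among 35 steps of its class computed alike is +0.9 kcal/mol; between +0.4 kcal/mol and +1.4 kcal/mol fall eight of ten moves: this step lies over the upper end of that span. What carries over to a next step computed alike is the barrier at B3LYP-D3(BJ)/def2-SVP plus the class's median, with an allowance of 0.5 kcal/mol, as an estimate of the barrier at B3LYP-D3(BJ)/def2-TZVP: among the steps counted the allowance covered eight of ten or more. If nothing is added, this step's barrier at B3LYP-D3(BJ)/def2-SVP is 1.8 kcal/mol off the one at B3LYP-D3(BJ)/def2-TZVP; adding the median gives 6.4 kcal/mol and leaves 0.9 kcal/mol: outside the allowance. This step is one of the 35 steps counted.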